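Start with what you can read off the drawing, `C/[CH:1]=[CH:4]\O.N[NH:5][CH3:9]>>C[CH:1]([C@@H:4](O)[NH:5]N)[CH3:9]`: C1 bears a methyl group, C4 bears a hydroxyl group, and N5 sits between the methyl carbon C9 and an amino nitrogen. The bonds that change in this step: a carbon-carbon bond forms, a carbon-nitrogen bond forms, a carbon-nitrogen bond breaks and a carbon-carbon double bond becomes a single bond; the members of its class, steps that start from two molecules, drawn from a public data set and recomputed here, share this pattern. Membership goes by the changing bonds and by which of them share an atom, not by what else the molecules bear; the largest member has 10 non-hydrogen atoms. What are the two molecules? One is an enol, and as drawn its methyl group and its hydroxyl group stand on the same side of the double bond between C1 and C4. The other is methylhydrazine, whose N5 also bears one hydrogen. Which bonds change, then? You can take them one at a time. C9-N5 breaks, which takes the methyl carbon off the nitrogen. C9-C1 forms, which puts that methyl carbon on the alkene carbon bearing the other methyl group. N5-C4 forms, which joins the hydrazine nitrogen to the carbon bearing the hydroxyl group. C4-C1 drops to a single bond. What do the reacting atoms look like at the saddle point? C1, C4, N5 and C9 form a ring of four atoms there. And what is new in the product? C1 now bears two methyl groups and one hydrogen, while C4 now bears N5 and is drawn as a stereocentre of one defined configuration. Barriers from the separated molecules, in electronic energy, in the gas phase, on geometries optimised at B3LYP-D3(BJ)/def2-SVP. +6.0 kcal/mol: by so much this step's barrier moves from B3LYP-D3(BJ)/def2-SVP, 73.0 kcal/mol, to ωB97M-V/def2-TZVP, 79.0 kcal/mol. The class's own record, 217 steps computed alike: a median move of +3.7 kcal/mol, eight of ten from +2.1 kcal/mol to +5.5 kcal/mol: this step lies over the upper end of that span. What carries over to a next step computed alike is the barrier at B3LYP-D3(BJ)/def2-SVP plus the class's median, with an allowance of 1.8 kcal/mol, as an estimate of the barrier at ωB97M-V/def2-TZVP: in the class itself that held for eight of ten or more of the steps. This step's own barriers, 73.0 kcal/mol at B3LYP-D3(BJ)/def2-SVP and 79.0 kcal/mol at ωB97M-V/def2-TZVP, differ by 6.0 kcal/mol; with the median added the sum reads 76.7 kcal/mol and misses by 2.3 kcal/mol: outside the allowance. This step belongs to the 217 steps counted.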